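The eye goes to one carbon on seeing `CCC[C:3]1=[CH:1][C@@:8](C)([C:4](=O)OC)[CH:2]=[CH:7]1>>CCC[C:3]1=[CH:7][C@H:2]([C:4](=O)OC)[C:8](C)=[CH:1]1`: the ester carbon C4 sits on C8, a ring carbon that bears the methyl group and no hydrogen. The step drawn here, read from left to right, is a [1,5]-sigmatropic shift of an acyl group around a cyclopentadiene ring.

Read the drawing atom by atom. The ring has five carbons, in the order C8, C1, C3, C7 and C2, and C2 closes back onto C8. On the left, C1 and C3 share one double bond and C2 and C7 share the other. The propyl chain stands on C3 and stays there. On the right, the ester group stands on C2, which keeps its hydrogen, and C8 has become a double-bond carbon that still carries the methyl group. The ester group travels whole, with its carbonyl oxygen and its methoxy part attached to C4. The ring has five carbons on both sides. C4-C8 breaks and C4-C2 forms. C8-C1 rises to a double bond. C7-C3 rises to a double bond. C2-C7 drops to a single bond. C3-C1 drops to a single bond.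

The forecaster reasoned that a carbonyl carbon should migrate more easily than an alkyl group. It thought that the pi system of the carbonyl group could overlap with the diene during the move. The forecaster pictured C4 bridging the two ring carbons C8 and C2 and partly bonded to both. It expected the conjugation growing in the ring to help. The forecaster expected a barrier well below that of a methyl shift and clearly above that of a hydrogen shift. The two partial bonds should be nearly equal in length. The forecaster reasoned that a slightly exothermic step and the firm hold of the breaking bond would keep C4-C8 a little shorter than C4-C2. The forecaster concluded that the transition state would be central, since the bridge would be almost symmetric between the two ring carbons.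

That ends the reasoning from the drawing. The calculation now takes over, one question at a time, and the geometry comes first.

Between the two minima the calculation locates a saddle point with a single imaginary frequency of 623i cm-1. The path runs in one stage.

Take the new bond. In the finished product the optimised structure has C4-C2 at 1.52 Å at the product end of the path. The saddle point has C4-C2 at 1.87 Å at the transition state. The forecast of 2.18 Å for C4-C2 came out 0.31 Å too long.

Now the old bond, on the other side of the migrating carbon. The optimised reactant has C4-C8 at 1.53 Å at the reactant end of the path. At the saddle point there is C4-C8 at 1.88 Å at the transition state. The forecast of 2.10 Å for C4-C8 came out 0.22 Å too long. C4-C2 at the transition state, 1.87 Å, and C4-C8, 1.88 Å, are about the same.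

What does the motion across the saddle point look like? Of the stretching of the two forming and breaking bonds in the imaginary mode, C4-C2 makes up 52%, and of the stretching of the two forming and breaking bonds in the imaginary mode, C4-C8 makes up 48%.

Lengths tell only part of the story for a synthetic chemist, so the bonding comes next. By bond order is meant the Wiberg bond order in the IAO basis, by charge the IAO charge, at B3LYP-D3(BJ)/def2-SVP. Around the migrating carbon the saddle point shows C4-C2 with a bond order of 0.44 at the transition state and C4-C8 with a bond order of 0.44. In the ring, the pair that picks up a double bond shows C8-C1 with a bond order of 1.31 and C7-C3 with a bond order of 1.39. The pair that gives one up shows C2-C7 with a bond order of 1.36 and C3-C1 with a bond order of 1.43.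

How far along the road do the two main bonds stand? C4-C2 has covered 46% of the way to its product bond order, and C4-C8 has covered 53% of the way to its product bond order. On average the two forming and breaking bonds stand at 49% of their change in bond order. The blind forecast that the transition state would be central holds: this is a central transition state.

Three carbons carry the action, so their charges are worth a look. The migrating carbon shows 0.52 e on C4 at the reactant end of the path and 0.51 e on C4 at the transition state. The carbon it leaves shows -0.01 e on C8 at the reactant end of the path and 0.01 e on C8 at the transition state. The carbon it reaches shows -0.15 e on C2 at the reactant end of the path and -0.15 e on C2 at the transition state.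

That leaves the energy. Unless something else is named, an energy here is an electronic energy at ωB97M-V/def2-TZVP on geometries from B3LYP-D3(BJ)/def2-SVP in the gas phase, and a barrier is counted from the minimum at the reactant end of the path. The balance of the whole step is a reaction energy of -3.5 kcal/mol in electronic energy between the minima at the two ends of the path at ωB97M-V/def2-TZVP//B3LYP-D3(BJ)/def2-SVP in the gas phase.

What does a surrounding medium do to the climb? Going from the gas phase to the SMD (solvation model based on density) continuum model of toluene at B3LYP-D3(BJ)/def2-SVP, in electronic energy, moves the barrier, counted from the reactant at its lowest located minimum, by 0.1 kcal/mol, which counts as about the same. At the polar end of the two media, going from the gas phase to the SMD (solvation model based on density) continuum model of acetonitrile at B3LYP-D3(BJ)/def2-SVP, in electronic energy, moves the barrier, counted from the reactant at its lowest located minimum, by 0.2 kcal/mol, which counts as about the same.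

Last comes the height of the climb itself, method by method. The barrier in electronic energy above the minimum at the reactant end of the path in the gas phase, always with the saddle point and the minima on both sides as optimised at B3LYP-D3(BJ)/def2-SVP, comes to 26.6 kcal/mol at B3LYP-D3(BJ)/def2-SVP, 26.9 kcal/mol at B3LYP-D3(BJ)/6-31G(d), 28.2 kcal/mol at ωB97X-D/def2-SVP, 29.4 kcal/mol at ωB97X-D/def2-TZVP and 29.9 kcal/mol at ωB97M-V/def2-TZVP. The blind forecast of 27.0 kcal/mol for the barrier in electronic energy above the minimum at the reactant end of the path at ωB97M-V/def2-TZVP//B3LYP-D3(BJ)/def2-SVP in the gas phase came out 2.9 kcal/mol too low.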